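`C[C@H:8]1[C:2](=[O:4])[CH2:1][CH:3]=[C:6]1c1cccc(C#N)c1`

The carbonyl carbon C2 carries the oxygen O4 and sits in a five-membered ring between two neighbours. C1 is a methylene group, and C8 bears a methyl group. C8 is also joined to C6, which carries an aryl ring with a cyano group on it, and C6 is double-bonded to C3, which closes the ring to C1.

Drawn as a whole, the step is `C[C@H:8]1[C:2](=[O:4])[CH2:1][CH:3]=[C:6]1c1cccc(C#N)c1>>C/[CH:8]=[C:6](\c1cccc(C#N)c1)[CH:3]=[CH2:1].[C-:2]#[O+:4]`.

The step drawn here, read from left to right, is a cheletropic loss of carbon monoxide from a cyclic ketone to a diene.

C8-C2 and C1-C2 break, and C2 leaves with O4. C8-C6 rises to a double bond and C3-C1 rises to a double bond, while C6-C3 drops to a single bond.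

From these structures the forecaster expected C8-C2 to stretch ahead of C1-C2. The forecaster reasoned that the methyl group on C8 would make C8-C2 the weaker bond and that the growing C8-C6 double bond would gain conjugation with the aryl ring. The forecaster thought that C1-C2 had less to gain from early stretching. The path should have a single transition state and no intermediate, since a partly opened structure would have no place to rest. The forecaster reasoned that bond breaking would dominate and that the energy change would be close to neutral; it concluded that the transition state should sit near the middle of the path. The forecaster argued that two carbon-carbon bonds would have to weaken before the diene and carbon monoxide paid back the cost; it thought that the aryl and methyl groups would give some relief.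

Now to the calculation. For all that follows, the level is B3LYP-D3(BJ)/def2-SVP in the gas phase and the energies are given in electronic energy, unless something else is named; a barrier is counted from the minimum at the reactant end of the path. By bond order is meant the Wiberg bond order in the IAO basis.

Take the two ring bonds of C2: 3% into the stretch of the path in which the bonds change, the electronic energy at B3LYP-D3(BJ)/def2-SVP in the gas phase stands at 20.6 kcal/mol above the minimum at the reactant end of the path; C8-C2 is 1.62 Å long (bond order 0.88), C1-C2 is 1.59 Å long (0.91).

Where does the transition state lie? The transition state comes at 52% of the stretch of the path in which the bonds change. The blind forecast that the transition state would be central holds: judged by how far the bond changes have come, the transition state is central.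

How high does it stand? The calculation gives a barrier of 53.3 kcal/mol in electronic energy above the minimum at the reactant end of the path at B3LYP-D3(BJ)/def2-SVP in the gas phase. Beside it stands a barrier of 55.3 kcal/mol in electronic energy above the minimum at the reactant end of the path at ωB97M-V/def2-TZVP//B3LYP-D3(BJ)/def2-SVP in the gas phase. The blind forecast of 44.0 kcal/mol for the barrier in electronic energy above the minimum at the reactant end of the path at B3LYP-D3(BJ)/def2-SVP in the gas phase was 9.3 kcal/mol too low.

Does the path pause anywhere on the way? The blind forecast that the path would run in one stage holds: the path runs in one stage.

Do C8-C2 and C1-C2 change together or one after the other? The forecast that C8-C2 would change before C1-C2 along the path does not hold: along the path C1-C2 and C8-C2 change together. C8-C2 reaches half of its change at 47% of the stretch of the path in which the bonds change; C1-C2 reaches half of its change at 46% of that stretch.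

Return to C8-C2 and C1-C2: 74% into the stretch of the path in which the bonds change, the electronic energy at B3LYP-D3(BJ)/def2-SVP in the gas phase stands at 47.0 kcal/mol above the minimum at the reactant end of the path; C8-C2 is 2.35 Å long (bond order 0.16), C1-C2 is 2.41 Å long (0.14).

The point at 74% of that stretch is not the path's end: its energy stands 17.8 kcal/mol above the minimum at the product end of the path. The step has a 29.2 kcal/mol reaction energy in electronic energy between the minima at the two ends of the path at B3LYP-D3(BJ)/def2-SVP in the gas phase.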